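`Cc1ccc(C[S:2][O:1][CH2:9][C:3]#[CH:7])cc1`

Five atoms form the ring at the saddle point of this step: S2, O1, C9, C3 and C7. They are the reacting atoms of this reaction: `Cc1ccc(C[S:2][O:1][CH2:9][C:3]#[CH:7])cc1>>Cc1ccc(C[S@:2]([CH:7]=[C:3]=[CH2:9])=[O:1])cc1`. The step drawn here, read from left to right, is a [2,3]-sigmatropic rearrangement of a propargylic sulfenate to an allenyl sulfoxide.

What do you have on the left? The reactant is `[CH:7]#[C:3][CH2:9][O:1][S:2]Cc1ccc(C)cc1`, one neutral molecule. Take its reacting atoms one by one. S2 is divalent: it bears O1 and a benzyl group, and the benzene ring of that group carries a methyl group para to the benzylic carbon. This benzyl group stands unchanged on both sides of the arrow. O1 links S2 to C9. C9 is a methylene carbon with two hydrogens, and its other neighbour is C3. C3 carries no hydrogen and is joined to C7 by a triple bond. C7 is the terminal alkyne carbon, with one hydrogen. Those hydrogens and the benzyl group are all that you find on the reacting atoms beyond the chain itself.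

Which bonds change? Look at the two ends of the chain. S2 and C7 are unconnected on the left, and C7-S2 is the new bond. C9-O1 breaks. That makes one bond formed and one lost. Three further bonds stay in place and change their order. C3-C9 rises to a double bond. O1-S2 rises to a double bond. C7-C3 drops to a double bond.

And what is new on the right? The product is `[CH2:9]=[C:3]=[CH:7][S@:2](=[O:1])Cc1ccc(C)cc1`, with O1 now a terminal oxygen on S2. S2 bears O1, C7 and the benzyl group, and it is drawn as a stereocentre of defined configuration. C7 keeps its hydrogen, C9 keeps its two, and C3 stands between them, with a double bond to each.

Counted from the reactant at its lowest located minimum; in this class one molecule passes through the saddle point; all at B3LYP-D3(BJ)/def2-SVP in the gas phase, the geometries and harmonic frequencies too. Zero-point energy is what a molecule's vibrations keep at absolute zero; a barrier takes in its change from starting point to saddle point. 21.3 kcal/mol in electronic energy, 19.9 kcal/mol with zero-point energy: a correction of -1.4 kcal/mol. 66 reactions counted for the class: a median correction of -1.5 kcal/mol, four in five between -1.8 kcal/mol and -1.3 kcal/mol. For a further reaction of the class: its electronic barrier less 1.5 kcal/mol, margin 0.3 kcal/mol: enough in at least four of five counted reactions. Here: 21.3 kcal/mol less 1.5 kcal/mol leaves 19.8 kcal/mol, against 19.9 kcal/mol computed: 0.1 kcal/mol apart, inside the margin.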